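In `C[CH2:7][C:9]Cl>>C/[CH:7]=[CH:9]\Cl`, H7-C9 forms. H7-C7 breaks. As drawn, from left to right, this step is a 1,2-shift of hydrogen in a singlet carbene. On the left stands a chlorocarbene: C9 carries a chlorine, is bonded to one carbon, C7, and bears no hydrogen. C7 is the methylene carbon of the ethyl group, with H7, another hydrogen and the methyl group attached. On the right stands a chloropropene, an alkene with a chlorine on its end carbon. H7 passes from C7 to C9, and C7-C9 rises to a double bond. In the product, C9 carries the chlorine and the former H7, while C7 carries the methyl group and one hydrogen. As drawn, the methyl group and the chlorine lie cis across that double bond. Both levels are run on one set of geometries, from B3LYP-D3(BJ)/def2-SVP; the energies are electronic, in the gas phase; by reaction energy is meant the difference between the reactant and the product, each at its lowest located minimum. From B3LYP-D3(BJ)/def2-SVP to B3LYP-D3(BJ)/def2-TZVP this step's reaction energy goes from -62.0 kcal/mol to -60.7 kcal/mol; that is a shift of +1.3 kcal/mol. Over 117 counted steps of this class, the median shift is +1.5 kcal/mol and eight of ten fall between +0.7 kcal/mol and +2.2 kcal/mol; this step, one of those counted, lies inside that span. For a further step of this class, the estimate of the reaction energy at B3LYP-D3(BJ)/def2-TZVP is the value at B3LYP-D3(BJ)/def2-SVP plus 1.5 kcal/mol, with a margin of 0.8 kcal/mol, as far as that span reaches from the median; what the margin covers is the shift's spread among the counted steps, not the error of either level. For this step the rule yields -62.0 kcal/mol plus 1.5 kcal/mol, that is -60.5 kcal/mol; the calculation at B3LYP-D3(BJ)/def2-TZVP has -60.7 kcal/mol, a gap of 0.2 kcal/mol, inside the margin.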